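Which groups sit on or next to the reacting atoms in `C/[N:5]=[CH:4]/[CH-:3][N+:7]#[C:9]c1ccc(C(F)(F)F)cc1>>C[n:5]1[cH:4][cH:3][n:7][c:9]1-c1ccc(C(F)(F)F)cc1`?

As drawn, from left to right, this step is a ring closure of a C-imidoyl nitrile ylide to an imidazole.

On the left, N5 carries a methyl group, and C9 carries a phenyl ring with a trifluoromethyl group para to the point of attachment. C3 and C4 carry one hydrogen each, and N7 carries no group.

What is the molecule on the left? It is an open chain with two formal charges, minus on C3 and plus on N7. A double bond joins C4 and N5, a triple bond joins N7 and C9, and C3-C4 is drawn single. N5 and C9 stand at the two ends of this chain and share no bond.

What is the molecule on the right? It is an imidazole with no formal charge, one five-membered ring of two nitrogens and three carbons.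

Which bond is new on the right? C9-N5 forms, and this one bond closes the ring.

Which bonds are gone? None of the connections on the left breaks; what changes in the drawing is bond orders and formal charges. With the ring written in localised bonds, C4-N5 drops to a single bond, C3-C4 rises to a double bond, and C9-N7 drops from triple to double. The formal charges on C3 and N7 are gone on the right.

Energies, geometries and harmonic frequencies alike come from B3LYP-D3(BJ)/def2-SVP, gas phase; the class is one in which one molecule becomes another; the two reaction energies told here are taken between the reactant and the product, each at its lowest located minimum, as the product side's energy less the reactant side's. For this step the calculation gives a reaction energy of -58.7 kcal/mol in electronic energy and of -55.5 kcal/mol with zero-point energy: its correction is +3.2 kcal/mol. The correction is a change in zero-point energy, the energy that every vibration keeps even at absolute zero: no molecule is gained or lost here, so the correction reflects stiffer or softer vibrations, not more or fewer of them.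

Taking every class together, over 17,607 computed steps in which one molecule becomes another, none larger than 26 non-hydrogen atoms, the middle one of the corrections is 0.0 kcal/mol; four in five stay between -0.9 kcal/mol and +1.9 kcal/mol; for any such step of a class not counted here the rule by the count of molecules lets the electronic reaction energy stand as the estimate; margin 1.9 kcal/mol. Among 77 counted steps of this class the median correction is +3.0 kcal/mol; +2.7 kcal/mol to +3.3 kcal/mol holds four in five; this step's own correction lies inside that range. For a further step of the class: add 3.0 kcal/mol to its electronic reaction energy to obtain the one with zero-point energy; margin 0.3 kcal/mol (how far that range reaches from its median: at least four in five of the counted steps stay within that margin); a margin here is on the correction alone, not on the reaction energy's own accuracy.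

On this step the rule by the count of molecules adds nothing: -58.7 kcal/mol against -55.5 kcal/mol computed, 3.2 kcal/mol apart, outside the count's margin of 1.9 kcal/mol. By the class's median, -58.7 kcal/mol plus 3.0 kcal/mol, the estimate for this step is -55.7 kcal/mol: a gap of 0.2 kcal/mol to the computed -55.5 kcal/mol, inside the class's margin of 0.3 kcal/mol; on this step the class's rule is the closer of the two. On the same geometries the more reliable ωB97M-V/def2-TZVP gives this step an electronic reaction energy of -66.6 kcal/mol.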